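How high is the barrier of this step, and what does that number depend on? The reactant in `CC[C:5]1=[CH:9][CH2:4][C:8](=[O:2])[C@@H:7]1C>>CC/[C:5]([CH:9]=[CH2:4])=[CH:7]\C.[C-:8]#[O+:2]` has a five-membered ring. An ethyl group sits on C5 and a methyl group on C7, and the ring double bond joins C5 to C9. The carbonyl carbon C8, double-bonded to O2, stands between C7 and the methylene carbon C4.

The step drawn here, read from left to right, is a cheletropic loss of carbon monoxide from a cyclic ketone to a diene.

C4-C8 and C7-C8 break, and C8 leaves with O2. In the diene, C4-C9 rises to a double bond, C5-C7 rises to a double bond, and C9-C5 drops to a single bond; in the carbon monoxide, C8-O2 rises to a triple bond.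

The forecaster reasoned that two strong carbon-carbon single bonds would break against only one new carbon-carbon pi bond and a stronger carbon-oxygen bond. It expected this imbalance to fix the height of the barrier, and it thought the methyl group on C7 and the more substituted diene should bring that height down somewhat. The forecaster expected the products to lie above the reactant, and it reasoned that the conjugated, substituted diene should soften that cost.

The level is ωB97M-V/def2-TZVP//B3LYP-D3(BJ)/def2-SVP in the gas phase and the energies are given in electronic energy, unless something else is named; a barrier is counted from the reactant at its lowest located minimum. The calculation gives a 56.2 kcal/mol barrier in electronic energy above the reactant at its lowest located minimum at ωB97M-V/def2-TZVP//B3LYP-D3(BJ)/def2-SVP in the gas phase. As to the height of the saddle point, the blind forecast of 46.0 kcal/mol for the barrier in electronic energy above the reactant at its lowest located minimum at ωB97M-V/def2-TZVP//B3LYP-D3(BJ)/def2-SVP in the gas phase was 10.2 kcal/mol too low.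

The same saddle point also carries a 55.0 kcal/mol barrier in electronic energy above the minimum at the reactant end of the path at ωB97M-V/def2-TZVP//B3LYP-D3(BJ)/def2-SVP in the gas phase.

The next question is what the level of theory does to the number. Keeping the structures of the saddle point and of the minima on both sides as B3LYP-D3(BJ)/def2-SVP gave them, the barrier in electronic energy above the reactant at its lowest located minimum in the gas phase is 53.3 kcal/mol at B3LYP-D3(BJ)/def2-SVP, 53.9 kcal/mol at M06-2X/def2-TZVP, 58.0 kcal/mol at ωB97X-D/def2-TZVP and 56.2 kcal/mol at ωB97M-V/def2-TZVP. Each step away from the level of the geometries has its own shift. Going from B3LYP-D3(BJ)/def2-SVP to M06-2X/def2-TZVP//B3LYP-D3(BJ)/def2-SVP, in electronic energy in the gas phase, moves the barrier, counted from the reactant at its lowest located minimum, by 0.6 kcal/mol, which counts as about the same. The other comparison runs as follows: going from B3LYP-D3(BJ)/def2-SVP to ωB97X-D/def2-TZVP//B3LYP-D3(BJ)/def2-SVP, in electronic energy in the gas phase, raises the barrier, counted from the reactant at its lowest located minimum, by 4.7 kcal/mol.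

The medium comes last, with three continuum treatments to go through. Going from the gas phase to a conductor-like polarizable continuum model of acetonitrile at B3LYP-D3(BJ)/def2-SVP, in electronic energy, raises the barrier, counted from the reactant at its lowest located minimum, by 1.9 kcal/mol. Next, going from the gas phase to the SMD (solvation model based on density) continuum model of acetonitrile at B3LYP-D3(BJ)/def2-SVP, in electronic energy, raises the barrier, counted from the reactant at its lowest located minimum, by 3.2 kcal/mol. Finally, going from the gas phase to the SMD (solvation model based on density) continuum model of toluene at B3LYP-D3(BJ)/def2-SVP, in electronic energy, raises the barrier, counted from the reactant at its lowest located minimum, by 2.6 kcal/mol.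

The step leads to the diene and carbon monoxide. The path ends with a reaction energy in electronic energy between the minima at the two ends of the path at ωB97M-V/def2-TZVP//B3LYP-D3(BJ)/def2-SVP in the gas phase that comes to 24.9 kcal/mol. Beside it stands a reaction energy in electronic energy between the minima at the two ends of the path at B3LYP-D3(BJ)/def2-SVP in the gas phase that comes to 28.4 kcal/mol. The step also comes with a reaction energy in electronic energy between the separate, relaxed molecules of the two sides at ωB97M-V/def2-TZVP//B3LYP-D3(BJ)/def2-SVP in the gas phase that comes to 25.8 kcal/mol. The blind forecast of 15.0 kcal/mol for the reaction energy in electronic energy between the separate, relaxed molecules of the two sides at ωB97M-V/def2-TZVP//B3LYP-D3(BJ)/def2-SVP in the gas phase was 10.8 kcal/mol too low.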